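`C[C:6](C)(C[C:2](=O)[OH:9])[CH:1]=O`

On the quaternary carbon C6 sit two methyl groups, the formyl carbon C1 and a methylene group that leads on to the carboxyl carbon C2, whose hydroxyl oxygen is O9: `C[C:6](C)(C[C:2](=O)[OH:9])[CH:1]=O>>C[C:6]1(C)C[C:2]1=O.O=[CH:1][OH:9]`. What changes in this step is this: a carbon-carbon bond forms, a carbon-oxygen bond forms, a carbon-carbon bond breaks and a carbon-oxygen bond breaks; the class of this step holds steps that start from one molecule, taken from two public data sets and computed anew, that share one pattern of such changes with it. Of a structure only the changing bonds, and which of them have an atom in common, decide on membership; 10 non-hydrogen atoms is the largest member's size.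

What does each reacting atom carry in the reactant? C1 is an aldehyde carbon: it bears one hydrogen and a double bond to its oxygen, and its one link to the carbon frame runs to C6. C2 bears a double bond to its own oxygen, the hydroxyl oxygen O9 and the methylene group. O9 carries one hydrogen, and C6 carries none.

Which bonds change? C6-C1 breaks and C2-O9 breaks, while C6-C2 forms and C1-O9 forms. At the saddle point C6, C2, O9 and C1 make up a ring of four reacting atoms.

What is new in the products? The new C6-C2 bond closes a ring of three carbons, made up of C6, C2 and the methylene carbon, and this ring ketone is a cyclopropanone with both methyl groups on C6. The new C1-O9 bond gives C1 the hydroxyl group in place of C6, and that molecule is formic acid.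

Geometries from B3LYP-D3(BJ)/def2-SVP; on them electronic energies in the gas phase, barriers from the minimum at the reactant end of the path.

Between B3LYP/def2-SVP and B3LYP-D3(BJ)/def2-SVP this step's barrier moves by -0.5 kcal/mol: from 92.4 kcal/mol to 91.9 kcal/mol. Of its class 95 steps are computed alike: for them that move has a median of -0.6 kcal/mol, and eight of ten lie between -1.2 kcal/mol and 0.0 kcal/mol: this step lies inside that span. For a next step computed alike expect the barrier at B3LYP-D3(BJ)/def2-SVP within 0.6 kcal/mol of its barrier at B3LYP/def2-SVP plus the class's median: it held in eight of ten or more of these steps. Left as it stands, this step's 92.4 kcal/mol at B3LYP/def2-SVP lies 0.5 kcal/mol from its barrier at B3LYP-D3(BJ)/def2-SVP; adding the median gives 91.8 kcal/mol and leaves 0.1 kcal/mol: within the allowance. The 95 steps counted include this step.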